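Student: How far does the barrier for opening this ring move when the level of theory is changed?

Tutor: Let us begin with the bonds. In `O=[c:6]1[nH:1][n:9][n:5][n:7]1O` two ring bonds have to go: N7-C6 breaks and N1-N9 breaks. N7 carries the hydroxyl group and C6 carries the carbonyl oxygen. Cutting the ring at these two places leaves two fragments. One holds N7, N5 and N9 in a chain, with the hydroxyl group still on N7, and is drawn as `O[N:7]=[N+:5]=[N-:9]`. The other keeps N1, C6 and the oxygen and is drawn as `O=[C:6]=[NH:1]`. In the drawn products N1-C6 rises to a double bond, and so does N5-N7. No new bond appears between atoms that were apart. At the saddle point the reacting atoms form a ring of five atoms.

The saddle point and the minima on both sides of it were optimised at one level, and every other level is a single point on those structures. As for the convention, the level is B3LYP-D3(BJ)/def2-SVP in the gas phase and the energies are given in electronic energy, unless something else is named; a barrier is counted from the minimum at the reactant end of the path.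

Two questions are open. What does the dispersion term do to the climb? And what does the change to the other level do to it?

Take the dispersion term to start with: at B3LYP-D3(BJ)/def2-SVP, in electronic energy, the D3(BJ) dispersion term moves the barrier, counted from the minimum at the reactant end of the path, by 0.0 kcal/mol, which counts as about the same. Going on to the other level, in electronic energy in the gas phase, the change from B3LYP-D3(BJ)/def2-SVP to M06-2X/def2-TZVP//B3LYP-D3(BJ)/def2-SVP raises the barrier, counted from the minimum at the reactant end of the path, by 5.5 kcal/mol.

Now the barriers themselves, in the same order of levels. At the geometry's own level the calculation gives a barrier of 45.4 kcal/mol in electronic energy above the minimum at the reactant end of the path at B3LYP-D3(BJ)/def2-SVP in the gas phase. With the dispersion term left out it gives a barrier of 45.4 kcal/mol in electronic energy above the minimum at the reactant end of the path at B3LYP/def2-SVP//B3LYP-D3(BJ)/def2-SVP in the gas phase. For the remaining level the calculation gives a barrier of 50.9 kcal/mol in electronic energy above the minimum at the reactant end of the path at M06-2X/def2-TZVP//B3LYP-D3(BJ)/def2-SVP in the gas phase.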